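`FC(F)(F)[C:9]#[N+:6][S-:7].CC[C:1](C1CC1)=[O:4]`

A trifluoromethyl group sits on C9 of the nitrile sulfide `FC(F)(F)[C:9]#[N+:6][S-:7]`, next to the charged pair N6 and S7: as drawn, N6 carries the plus charge and S7 the minus charge. An ethyl group and a cyclopropyl group sit on C1, the carbonyl carbon of the ketone `CC[C:1](C1CC1)=[O:4]`, whose carbonyl oxygen is O4. The product side is the single molecule `CC[C@:1]1(C2CC2)[S:7][N:6]=[C:9](C(F)(F)F)[O:4]1`.

As drawn, from left to right, this step is a 1,3-dipolar cycloaddition of a nitrile sulfide to a carbonyl group.

The nitrile sulfide brings two reacting ends, C9 and S7, and the ketone brings its two carbonyl atoms, C1 and O4. The drawing pairs them crosswise: the carbon end C9 takes the oxygen O4, and the sulfur end S7 takes the carbonyl carbon C1. Two bonds form, C9-O4 and S7-C1, and they close a five-membered ring of C1, S7, N6, C9 and O4. No pair of atoms comes apart entirely; what is gone is one bond from each multiple link. C9-N6, a triple bond on the left, drops to a double bond on the right, and O4-C1 drops to a single bond. The formal charges on N6 and S7 are gone as well, and the product is drawn with none. C1 now carries both O4 and S7. It is a stereocentre on the right, and the drawing gives it one configuration.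

Geometries, harmonic frequencies and energies are all computed at B3LYP-D3(BJ)/def2-SVP in the gas phase; the class is one in which two molecules become one; for both reaction energies the reactant side's energy is taken off the product side's: a difference between the separate, relaxed molecules of the two sides. The correction of this step is +3.1 kcal/mol: its reaction energy is -35.1 kcal/mol in electronic energy and -32.0 kcal/mol with zero-point energy. Joining two molecules into one turns part of their free motion into vibrations; each vibration holds zero-point energy even at absolute zero, and the product side carries more of that energy. For the 22,029 computed steps of whatever class in which two molecules become one, the largest with 28 non-hydrogen atoms, the median correction is +4.5 kcal/mol, four in five from +3.4 kcal/mol to +5.6 kcal/mol; for a step whose class is not counted, that gives: electronic reaction energy plus 4.5 kcal/mol, margin 1.1 kcal/mol. That count is mostly of cycloadditions, though, and a whole class of any kind can lie outside its margin. In this class by itself 63 steps are counted: a median correction of +3.7 kcal/mol, with four in five from +3.1 kcal/mol to +4.6 kcal/mol; this step's own correction lies at the lower end of that range. The reaction energy with zero-point energy of a further step of this class is estimated by its electronic reaction energy plus 3.7 kcal/mol, the margin being 0.9 kcal/mol (how far that range reaches from its median); the margins told here describe the correction's spread, not the reaction energy's accuracy. For this step the count of molecules alone leads to -30.6 kcal/mol, the calculation to -32.0 kcal/mol: a gap of 1.4 kcal/mol, outside the count's margin of 1.1 kcal/mol. With the class's median instead, -35.1 kcal/mol plus 3.7 kcal/mol makes -31.4 kcal/mol, 0.6 kcal/mol away from the computed -32.0 kcal/mol, inside the class's margin of 0.9 kcal/mol; here the class's rule comes nearer. With the geometries unchanged, a better level, ωB97M-V/def2-TZVP, gives this step an electronic reaction energy of -43.8 kcal/mol.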